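At the reactant end of the path, before any bond has started to change, stand two separate molecules, and the reaction as drawn takes them to one: `FC(F)(F)c1cccc([N:8]=[N+:1]=[N-:5])c1.C[C:6]#[C:2]Br>>C[c:6]1[n:5][n:1][n:8](-c2cccc(C(F)(F)F)c2)[c:2]1Br`. The step drawn here, read from left to right, is a 1,3-dipolar cycloaddition of an azide to an alkyne.

The azide is a chain of three nitrogens, N8, N1 and N5, drawn with a double bond from N8 to N1 and another from N1 to N5. The formal positive charge stands on N1, the central atom, and the formal negative charge on N5, the outer end. N8, the other end of the chain, carries a benzene ring. That ring bears a trifluoromethyl group meta to the azide: one ring carbon lies between the carbon that holds N8 and the carbon that holds the trifluoromethyl group. N5 carries no group at all; its one neighbour is N1.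

The alkyne is a short chain: a methyl group, then C6, then C2, then a bromine atom. C6 and C2 are joined by the triple bond. Each of the two carbons thus bears one group, the methyl group on C6 and the bromine on C2, and neither carries a hydrogen.

Four atoms react, the two ends of the azide and the two carbons of the alkyne. Two bonds form: N8-C2 joins the aryl-bearing nitrogen to the bromine-bearing carbon, and N5-C6 joins the outer nitrogen to the methyl-bearing carbon. As drawn, no bond breaks and no atom leaves, so every atom of both reactants is found in the product.

The product contains a five-membered ring of three nitrogens and two carbons. Going round it, the atoms run C6, N5, N1, N8, C2 and back to C6. The bromine stays on C2, next to N8 with its aryl group, and the methyl group stays on C6, next to N5. N1 bears no group. The formal charges of the azide are gone from the drawn product. C2 and C6, joined by a triple bond in the alkyne, are neighbours in the new ring.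

A path traced from the saddle point runs down to the two molecules on one side and to this ring on the other.

Energies are electronic, at B3LYP-D3(BJ)/def2-SVP in the gas phase, counted from the complex of the two partners; how far a bond has come means the share made of its change in Wiberg bond order between the path's two ends. This step's barrier is 22.9 kcal/mol and its reaction energy -62.7 kcal/mol. The saddle point in numbers: N8-C2 2.26 Å (bond order 0.24) and N5-C6 2.15 Å (bond order 0.29). On the mean the two forming bonds have come 21% of their way at the saddle point; the 145 steps of its class computed alike show a median of 22%, eight of ten between 21% and 24%: this step lies at the lower edge of that span, within a point of its end. Up to a reaction energy of -66.6 kcal/mol, their median, these steps make up the more downhill half, with saddle points at a median of 21%; the other half at 22%: within a point of each other: in this class the two halves do not part; this step is of the less downhill half. Taken class by class, 87 classes computed alike: the classes' saddle points lie at a median of 27% in the third with the most downhill median reaction energies (-107.9 kcal/mol to -31.5 kcal/mol), 39% in the middle third, 51% in the third at the uphill end (-9.5 kcal/mol to +39.7 kcal/mol); this step's class, at -66.6 kcal/mol, belongs to the first third; for related steps textbooks know this direction, the more downhill the earlier the saddle point, as the Hammond postulate. A next step of this step's class has 2 points to allow for around the class's median: eight of ten or more of its steps keep within that.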